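What is the barrier of the step `C[B:6](C1CC1)[CH2:2][C:4]#[N:1]>>C[B:6](C1CC1)[N:1]=[C:4]=[CH2:2]`, and which numbers can stand behind those words?

Start with the reactant, `C[B:6]([CH2:2][C:4]#[N:1])C1CC1`. Boron B6 carries three groups: a methyl group, a cyclopropyl ring and the methylene carbon C2. C2 is bonded to C4, the carbon of the cyano group, and C4 is joined to N1 by a triple bond. N1 has no bond to boron in this structure. The product is `[CH2:2]=[C:4]=[N:1][B:6](C)C1CC1`. Here B6 keeps its methyl group and its cyclopropyl ring, and its third partner is N1. The chain from N1 through C4 to C2 now has two double bonds and ends in a methylene end.

Reading the two drawings against each other, B6-N1 forms and B6-C2 breaks. C2-C4 rises to a double bond, and C4-N1 is drawn triple on the left and double on the right.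

As drawn, from left to right, this step is a 1,3 shift of boron from carbon to nitrogen in alpha-boryl nitriles.

Three questions are open. How high does the saddle point between these two structures lie? From which minimum is that height counted? What happens to the number when other levels are applied to the same geometries?

Take the height first. For the count that comes now, here the level is ωB97M-V/def2-TZVP//B3LYP-D3(BJ)/def2-SVP in the gas phase, energies are told in electronic energy and a barrier is measured from the reactant at its lowest located minimum, save where something else is named. The calculation places the saddle point at a barrier that comes to 30.2 kcal/mol in electronic energy above the reactant at its lowest located minimum at ωB97M-V/def2-TZVP//B3LYP-D3(BJ)/def2-SVP in the gas phase.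

Next comes the starting point. The reactant at its lowest located minimum is one zero, and the minimum at the reactant end of the path is a starting point of its own. The same saddle point has a barrier that comes to 28.6 kcal/mol in electronic energy above the minimum at the reactant end of the path at ωB97M-V/def2-TZVP//B3LYP-D3(BJ)/def2-SVP in the gas phase.

Now the level of theory, with the geometries held fixed. One set of structures, the saddle point and the minima on both sides as optimised at B3LYP-D3(BJ)/def2-SVP, gives a barrier in electronic energy above the reactant at its lowest located minimum in the gas phase of 30.0 kcal/mol at B3LYP-D3(BJ)/def2-SVP, 32.1 kcal/mol at B3LYP-D3(BJ)/def2-TZVP, 28.9 kcal/mol at M06-2X/def2-TZVP, 26.8 kcal/mol at PBE0-D3(BJ)/def2-SVP and 30.2 kcal/mol at ωB97M-V/def2-TZVP. Each of three levels can also be set against the level of the geometry itself. For the first, set against B3LYP-D3(BJ)/def2-SVP, B3LYP-D3(BJ)/def2-TZVP//B3LYP-D3(BJ)/def2-SVP raises the barrier, counted from the reactant at its lowest located minimum, by 2.1 kcal/mol; both barriers are in electronic energy in the gas phase. For the second, set against B3LYP-D3(BJ)/def2-SVP, M06-2X/def2-TZVP//B3LYP-D3(BJ)/def2-SVP lowers the barrier, counted from the reactant at its lowest located minimum, by 1.1 kcal/mol; both barriers are in electronic energy in the gas phase. For the third, set against B3LYP-D3(BJ)/def2-SVP, PBE0-D3(BJ)/def2-SVP//B3LYP-D3(BJ)/def2-SVP lowers the barrier, counted from the reactant at its lowest located minimum, by 3.2 kcal/mol; both barriers are in electronic energy in the gas phase.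

Where does the step lead? The step has a reaction energy of -6.0 kcal/mol in electronic energy between the minima at the two ends of the path at B3LYP-D3(BJ)/def2-SVP in the gas phase. The calculation also finds a reaction energy of 1.1 kcal/mol in electronic energy between the minima at the two ends of the path at ωB97M-V/def2-TZVP//B3LYP-D3(BJ)/def2-SVP in the gas phase.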